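Bonds to make and break: that is the question for `C[Si](C)(C)[C@H:5]1[CH:4]=[C:1](C(F)(F)F)[O:3]1>>C[Si](C)(C)/[CH:5]=[CH:4]/[C:1](C(F)(F)F)=[O:3]`. The step drawn here, read from left to right, is a four-electron ring opening of a 2H-oxete. O3-C5 breaks. No bond forms between atoms that stand apart in the reactant. The reactant is a four-membered ring of one oxygen and three carbons, with a double bond inside the ring. In the drawing, O3 has single bonds to C1 and C5, C1 and C4 share the double bond, and C4 and C5 are joined by a single bond. The product is an open-chain enone, with O3 as its carbonyl oxygen. O3-C1 rises to a double bond, C4-C5 rises to a double bond, and C1-C4 drops to a single bond. C1 bears the trifluoromethyl group. C4 bears one hydrogen. C5 bears the trimethylsilyl group and one hydrogen. In the reactant C5 is a stereocentre, drawn with a defined configuration; in the product it is an alkene carbon and that stereocentre is gone. The C4-C5 double bond of the product is drawn trans, with the trimethylsilyl group and C1 on opposite sides. The energies are electronic, in the gas phase; both levels are run on one set of geometries, from B3LYP-D3(BJ)/def2-SVP; each reaction energy is taken between the reactant and the product, each at its lowest located minimum. At B3LYP-D3(BJ)/def2-SVP this step's reaction energy is -27.7 kcal/mol; at ωB97M-V/def2-TZVP it is -25.1 kcal/mol: the reaction energy shifts by +2.6 kcal/mol. Among the 319 steps counted for this class, the same change of level shifts the reaction energy by +4.3 kcal/mol in the median, by +2.6 kcal/mol to +5.8 kcal/mol in eight of ten; among those counted, this step lies at the lower end of that span. On a further step of the class, its reaction energy at B3LYP-D3(BJ)/def2-SVP plus 4.3 kcal/mol stands for the one at ωB97M-V/def2-TZVP, with a margin of 1.7 kcal/mol, as far as that span reaches from the median; such a margin covers the move from one level to the other and says nothing of the error left at the second. Worked on this step, -27.7 kcal/mol plus 4.3 kcal/mol makes -23.4 kcal/mol; the calculation at ωB97M-V/def2-TZVP has -25.1 kcal/mol, a gap of 1.7 kcal/mol, inside the margin.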